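`COc1ccc([S@:7]([CH2:2][CH3:1])=[O:4])cc1>>[CH2:1]=[CH2:2].COc1ccc([S:7][OH:4])cc1`

`FC(F)(F)c1ccc([S@@:7]([CH2:2][CH3:1])=[O:4])cc1>>[CH2:1]=[CH2:2].FC(F)(F)c1ccc([S:7][OH:4])cc1`

As drawn, from left to right, either reaction is a sulfoxide syn elimination.

Both reactions start from the same core: a sulfur, S7, carrying the oxygen O4, an ethyl chain and a benzene ring. In the ethyl chain, C2 is the methylene carbon bonded to S7, and C1 is the methyl carbon at the end, with H1 as one of its hydrogens. The bond changes are the same in the methoxy member and the trifluoromethyl member. H1-C1 breaks and H1-O4 forms. C2-S7 breaks in the same step, and C1-C2 rises to a double bond. The one group that differs is the ring substituent: a methoxy group in the methoxy member, a trifluoromethyl group in the trifluoromethyl member. It stands on the ring carbon opposite the one bonded to S7. That places it on no reacting atom and on no neighbour of one, across the ring from the sulfur. The products are ethene, made of C1 and C2, and an aryl sulfenic acid, in which S7 keeps its ring and holds O4 as a single-bonded oxygen bearing the former H1. That ring still carries the methoxy or the trifluoromethyl group.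

All barriers here are electronic energies in the gas phase; at 1.0 kcal/mol or less a gap counts as too close to call; the zero of both barriers is the reactant at its lowest located minimum; each structure is the one optimised at B3LYP-D3(BJ)/def2-SVP, whatever the level of its energy.

At B3LYP-D3(BJ)/def2-SVP, the methoxy member has a barrier of 24.3 kcal/mol and the trifluoromethyl member one of 23.3 kcal/mol, a gap of 1.0 kcal/mol: too close to call.

For the methoxy member the barrier at B3LYP-D3(BJ)/def2-TZVP is 31.2 kcal/mol, for the trifluoromethyl member it is 30.1 kcal/mol; the gap is 1.1 kcal/mol, and the lower barrier is the trifluoromethyl member's.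

With the change of level the methoxy member's barrier moves by +6.9 kcal/mol and the trifluoromethyl member's by +6.8 kcal/mol; with its sign, as the trifluoromethyl member's barrier less the methoxy member's, the gap reads -1.0 kcal/mol and then -1.1 kcal/mol: a move of 0.1 kcal/mol.

Over 74 counted pairs, made of 69 reactions of this class, the median size of a barrier's move is 6.2 kcal/mol, that of a gap's move 0.7 kcal/mol; 1.5 kcal/mol or less holds for eight of ten gaps; of the 59 pairs whose gap is called at B3LYP-D3(BJ)/def2-SVP, the order is kept at B3LYP-D3(BJ)/def2-TZVP by 54, turned round by none and too close to call for 5; the count holds this pair too.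

Turning to a further pair of the class, the gap at B3LYP-D3(BJ)/def2-TZVP is usually found within 1.5 kcal/mol of the gap at B3LYP-D3(BJ)/def2-SVP; a single barrier is another matter: its median move, 6.2 kcal/mol, is at least twice the gap's, 0.7 kcal/mol; these numbers leave aside how near either level comes to the truth.

Worked on this pair: a move of 0.1 kcal/mol, within the 1.5 kcal/mol that eight of ten keep; and an order that cannot be called at B3LYP-D3(BJ)/def2-SVP is called at B3LYP-D3(BJ)/def2-TZVP: the lower barrier is the trifluoromethyl member's.

How often such an estimate holds was counted on some computed cases of the class; for further cases it may hold less often.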